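`C[C:2]#[N+:8][CH-:1][C:6](OC(F)(F)F)=[CH2:4]>>C[C:2]1=[N:8][CH:1]=[C:6](OC(F)(F)F)[CH2:4]1`

`C[C:2]#[N+:8][CH-:1][C:6](Oc1ccccc1)=[CH2:4]>>C[C:2]1=[N:8][CH:1]=[C:6](Oc2ccccc2)[CH2:4]1`

The two reactions drawn here belong to one class: read from left to right, each is a 1,5-electrocyclisation of a C-vinyl nitrile ylide.

Same in both the trifluoromethoxy member and the phenoxy member: an open chain with a methyl group on C2, C2 triple-bonded to N8, N8 bonded to C1, C1 bonded to C6, and C6 double-bonded to the terminal methylene carbon C4. N8 carries the formal plus charge, and C1, a CH, carries the formal minus charge. One bond forms, C2-C4, and it closes the chain into a ring; no bond breaks as drawn. C1-C6 rises to a double bond, C6-C4 drops to a single bond, and C2-N8 is triple in the reactants and double in the products. The ring has five atoms: C2, N8, C1, C6 and C4. Each product is neutral, with the methyl group on C2 and C4 as a ring methylene. The one change between the members is the group on C6, bound through its oxygen: trifluoromethoxy in one, phenoxy in the other. No new bond ends on C6. It stands next to C4, an end of C2-C4, and it is an end of both C1-C6 and C6-C4.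

One set of geometries, from B3LYP-D3(BJ)/def2-SVP, serves both kinds of energy, and the harmonic frequencies come from there too; either member's barrier starts from the reactant at its lowest located minimum; a gap is called only where it is larger than 1.0 kcal/mol; the level B3LYP-D3(BJ)/def2-SVP and the gas phase hold for every barrier here; a free energy here means 298.15 K and an ideal gas at 1 atm for every molecule.

In electronic energy the calculation gives 14.0 kcal/mol for the trifluoromethoxy member and 13.6 kcal/mol for the phenoxy member, a gap of 0.4 kcal/mol: too close to call.

In free energy, the trifluoromethoxy member has a barrier of 16.7 kcal/mol and the phenoxy member one of 15.0 kcal/mol; the gap is 1.7 kcal/mol, and the lower barrier is the phenoxy member's.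

The trifluoromethoxy member's barrier moves by +2.7 kcal/mol from electronic energy to free energy, the phenoxy member's by +1.4 kcal/mol; the gap, the phenoxy member's barrier less the trifluoromethoxy member's, goes from -0.4 kcal/mol to -1.7 kcal/mol: a move of 1.3 kcal/mol.

Over 112 counted pairs, made of 98 reactions of this class, a barrier's move has a median size of 0.8 kcal/mol, a gap's move one of 0.4 kcal/mol, and eight of ten gaps move by no more than 1.1 kcal/mol; the order that is called in electronic energy, in 57 pairs, stands in free energy in 43, is turned round in 1 and is too close to call in 13; this pair is among those counted.

If a further pair of this class is in question, the gap in free energy is estimated as the gap in electronic energy, plus or minus 1.1 kcal/mol in eight cases of ten; the barriers themselves move at least twice as far: 0.8 kcal/mol in the median against 0.4 kcal/mol; the 1.1 kcal/mol comes from the spread of the gaps' moves and holds nothing of the error of the harmonic treatment.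

This pair's own move of the gap, 1.3 kcal/mol, lies beyond the 1.1 kcal/mol of eight in ten; and an order that cannot be called in electronic energy is called in free energy: the lower barrier is the phenoxy member's.

How often such an estimate holds was counted on some computed cases of the class; for further cases it may hold less often.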